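We begin with the bonds in play, the one that forms and the one that breaks, on the board here: `[Pd+:3](<-[P:2](c1c(-c2ccccc2)cccc1)(C(C)(C)C)C(C)(C)C)([c:5]1nc(cnc1C(C)(C)C)C(=O)Nc1sccn1)<-[OH:6][B-:4]([c:1]1cccs1)(O)O>>[Pd:3]([c:5]1c(ncc(n1)C(=O)Nc1nccs1)C(C)(C)C)(<-[P:2](C(C)(C)C)(C(C)(C)C)c1c(cccc1)-c1ccccc1)(<-[OH:6][B:4](O)O)[c:1]1cccs1`. The bond Pd3-C1 is completed, and C1-B4 is lost. What happens here is a transmetalation from a bound boronate. Reading the drawing, Pd3 carries a positive charge and holds a pyrazine ring through C5, with a tert-butyl group on the neighbouring ring carbon and, further round, an amide arm ending in a thiazole ring. The phosphine is biphenylyl di-tert-butylphosphine, bound through P2. O6 ties Pd3 to B4, a negatively charged boron that also carries hydroxyl groups and the thienyl ring through C1. C1 already touches Pd3 at the start, though the drawing shows no bond between the two. Behind the energies and coordinates stands OrbMol v2, a neural network potential.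

With the drawing alone, the forecaster read the complex as a cationic palladium bearing an electron-poor pyrazinyl group and an anionic borate held through O6, a charge separation it took as a strong driving force in the gas phase. It judged the step largely pre-organised, with the electron-rich thienyl group already in place and no ligand needing to leave. It pictured a small shift of that group from boron to palladium, the ring staying tilted while its pi cloud and ipso carbon fed the metal and boron relaxed from tetrahedral to trigonal. It looked for a low barrier, since the anionic boron was highly activated and the cationic metal strongly electrophilic. It weighed the full palladium-carbon bond and the loss of charge separation against a weaker oxygen donor and some strain from the phosphine and the tert-butyl group, and it still came out clearly downhill. From that downhill course it placed the saddle point early to middling, with the breaking bond stretched and the forming bond already fairly short.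

The potential imitates ωB97M-V/def2-TZVPD. Now we put the calculation beside that forecast, starting with the energies. Energies are gas-phase electronic energy, measured from the starting form. We find a 5.5 kcal/mol barrier. A single starting conformer lies behind the barrier. On the barrier the forecaster said 7.0 kcal/mol, which is 1.5 kcal/mol too high. Counted from the start, the final form is 6.3 kcal/mol lower. We also write down a return barrier of 11.8 kcal/mol. The forecast of -16.0 kcal/mol for the end minus the start ended up 9.7 kcal/mol too low.

Next we turn to the geometry around the metal. At the top the four atoms on Pd3 pair off, C1 across from P2 and O6 across from C5. The angle C5-Pd3-O6 reads 162° at the top, against 164° at the outset and 159° at the finish. We follow the bonds of the step in turn. Pd3-C1 reads 2.12 Å at the top, against 2.33 Å at the outset and 2.03 Å at the finish. The forecast of 2.22 Å for the forming bond at the transition state turned out 0.10 Å too long. C1-B4 moves from 1.67 Å at the outset to 2.00 Å at the top. The guess for the breaking bond at the transition state, 1.90 Å, turned out 0.10 Å too short. Then we trace the path from metal through carbon, boron and oxygen. The angle Pd3-C1-B4 is 82° at the outset and 79° at the top. At the outset Pd3-O6 is 2.15 Å, at the top 2.20 Å. At the top B4-O6 is 1.46 Å; it is 1.53 Å at the outset and 1.40 Å at the finish. The phosphine gets its own line on the board. Pd3-P2 reads 2.44 Å at the top, against 2.38 Å at the outset and 2.50 Å at the finish. We end by marking the edge of the job. Only this step of the coupling was computed, starting from the bound boronate.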